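`CO[c:3]1[cH:9][cH:1]c(=O)o[cH:2]1.CO[C:5]#[CH:6]`

The reacting carbons of the pyrone sit in different surroundings. C1 is bonded to the carbonyl carbon and C2 to the ring oxygen. A methoxy group stands on C3, the neighbour of C2, and C9 lies between C3 and C1. In the alkyne, C5 carries a methoxy group and C6 a hydrogen. The step as drawn is `CO[c:3]1[cH:9][cH:1]c(=O)o[cH:2]1.CO[C:5]#[CH:6]>>CO[C:3]1=[CH:9][C@@H:1]2C(=O)O[C@H:2]1[CH:6]=[C:5]2OC`. As drawn, from left to right, this step is a Diels-Alder reaction of a 2-pyrone with an alkyne. Two bonds form, C1-C5 and C2-C6. In the drawn product, C9-C3 rises to a double bond, C1-C9 and C2-C3 drop to single bonds, and C5-C6 drops from a triple to a double bond.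

The forecaster reasoned that the ester built into the ring makes the pyrone an electron-poor diene. It judged C2 to be the most electrophilic end of that diene. It reasoned that the methoxy group on C5 would make C6 the nucleophilic end of the alkyne, and that pairing C6 with C2 should lower the barrier. Disrupting the stabilised pyrone ring and bending two linear alkyne carbons were expected to work against this. For the overall step, the forecaster reasoned that trading two pi bonds for two sigma bonds should be strongly favourable. The bridged product and the lost delocalization were expected to take back part of that gain.

To put numbers on the step, the level is ωB97M-V/def2-TZVP//B3LYP-D3(BJ)/def2-SVP in the gas phase and the energies are given in electronic energy, unless something else is named; a barrier is counted from the separated molecules. The calculation finds a barrier of 21.3 kcal/mol in electronic energy above the separated molecules at ωB97M-V/def2-TZVP//B3LYP-D3(BJ)/def2-SVP in the gas phase. The blind forecast of 23.0 kcal/mol for the barrier in electronic energy above the separated molecules at ωB97M-V/def2-TZVP//B3LYP-D3(BJ)/def2-SVP in the gas phase lies 1.7 kcal/mol over the calculated value and counts as a hit.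

That figure is a bare electronic energy, and the other kinds of energy can now be taken in turn. Zero-point energy is the vibrational energy that a molecule retains even at absolute zero. Adding this term gives a barrier of 21.9 kcal/mol in electronic energy with zero-point energy above the separated molecules at ωB97M-V/def2-TZVP//B3LYP-D3(BJ)/def2-SVP in the gas phase. Enthalpy comes next, with a barrier of 21.5 kcal/mol in enthalpy above the separated molecules at ωB97M-V/def2-TZVP//B3LYP-D3(BJ)/def2-SVP in the gas phase. The step to free energy brings a barrier of 34.0 kcal/mol in free energy (harmonic, 1 atm) above the separated molecules at ωB97M-V/def2-TZVP//B3LYP-D3(BJ)/def2-SVP in the gas phase. Treating the low modes after Grimme gives a barrier of 34.7 kcal/mol in free energy (low modes after Grimme, 1 atm) above the separated molecules at ωB97M-V/def2-TZVP//B3LYP-D3(BJ)/def2-SVP in the gas phase. With the standard state changed, the harmonic treatment comes to a barrier of 32.1 kcal/mol in free energy (harmonic, 1 M) above the separated molecules at ωB97M-V/def2-TZVP//B3LYP-D3(BJ)/def2-SVP in the gas phase. The Grimme treatment in that standard state comes to a barrier of 32.8 kcal/mol in free energy (low modes after Grimme, 1 M) above the separated molecules at ωB97M-V/def2-TZVP//B3LYP-D3(BJ)/def2-SVP in the gas phase.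

The geometries can stay while the level varies. On the geometries optimised at B3LYP-D3(BJ)/def2-SVP, the saddle point's and those of the minima on both sides, the barrier in electronic energy above the separated molecules in the gas phase comes to 17.3 kcal/mol at B3LYP-D3(BJ)/def2-SVP, 20.1 kcal/mol at B3LYP-D3(BJ)/def2-TZVP, 20.2 kcal/mol at M06-2X/6-311+G(d,p), 24.1 kcal/mol at ωB97X-D/def2-TZVP and 21.3 kcal/mol at ωB97M-V/def2-TZVP. Starting from the geometry's own level, set against B3LYP-D3(BJ)/def2-SVP, B3LYP-D3(BJ)/def2-TZVP//B3LYP-D3(BJ)/def2-SVP raises the barrier, counted from the separated molecules, by 2.8 kcal/mol, both in electronic energy in the gas phase. Next in the same comparison, set against B3LYP-D3(BJ)/def2-SVP, M06-2X/6-311+G(d,p)//B3LYP-D3(BJ)/def2-SVP raises the barrier, counted from the separated molecules, by 2.9 kcal/mol, both in electronic energy in the gas phase. The third comparison completes the series: set against B3LYP-D3(BJ)/def2-SVP, ωB97X-D/def2-TZVP//B3LYP-D3(BJ)/def2-SVP raises the barrier, counted from the separated molecules, by 6.8 kcal/mol, both in electronic energy in the gas phase.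

Solvent enters at the end, through two continuum models for each of two solvents. For acetonitrile, going from the gas phase to a conductor-like polarizable continuum model of acetonitrile at B3LYP-D3(BJ)/def2-SVP, in electronic energy, raises the barrier, counted from the separated molecules, by 1.1 kcal/mol. With the other acetonitrile model, going from the gas phase to the SMD (solvation model based on density) continuum model of acetonitrile at B3LYP-D3(BJ)/def2-SVP, in electronic energy, moves the barrier, counted from the separated molecules, by 0.4 kcal/mol, which counts as about the same. For toluene, going from the gas phase to a conductor-like polarizable continuum model of toluene at B3LYP-D3(BJ)/def2-SVP, in electronic energy, moves the barrier, counted from the separated molecules, by 0.7 kcal/mol, which counts as about the same. With the other toluene model, going from the gas phase to the SMD (solvation model based on density) continuum model of toluene at B3LYP-D3(BJ)/def2-SVP, in electronic energy, moves the barrier, counted from the separated molecules, by 0.0 kcal/mol, which counts as about the same.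

The path ends with a -53.8 kcal/mol reaction energy in electronic energy between the minima at the two ends of the path at ωB97M-V/def2-TZVP//B3LYP-D3(BJ)/def2-SVP in the gas phase. The step also carries a -56.7 kcal/mol reaction energy in electronic energy between the separate, relaxed molecules of the two sides at ωB97M-V/def2-TZVP//B3LYP-D3(BJ)/def2-SVP in the gas phase. The calculation also has a -48.3 kcal/mol reaction energy in electronic energy between the minima at the two ends of the path at B3LYP-D3(BJ)/def2-SVP in the gas phase. The blind forecast of -26.0 kcal/mol for the reaction energy in electronic energy between the separate, relaxed molecules of the two sides at ωB97M-V/def2-TZVP//B3LYP-D3(BJ)/def2-SVP in the gas phase lies 30.7 kcal/mol over the calculated value.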